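What can be read off the drawn structures before any energy is asked for? In `Cl[c:7]1o[cH:6][cH:1][cH:5]1` a five-membered ring holds one oxygen, flanked by C7 and C6. C7 bears the chlorine and C6 bears a hydrogen. In `COC(=O)[CH:9]=[CH2:2]` the ester group stands on C9, and C2 is a methylene end. The product `COC(=O)[C@H:9]1[C@@H:6]2O[C@@:7](Cl)([CH:5]=[CH:1]2)[CH2:2]1` shows what must happen. C7-C2 forms and C6-C9 forms, C5-C1 rises to a double bond while C9-C2, C7-C5 and C6-C1 drop to single bonds, and the oxygen becomes a bridge over the new carbon ring. The reacting atoms form a ring of six atoms at the saddle point, labelled endo, with the ester carbonyl group s-cis to the reacting C9-C2 double bond.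

How high should the climb be? The forecaster reasoned that the ester group makes the alkene a good acceptor for the ring's electrons. It reasoned that the chlorine makes the ring a somewhat poorer donor, so that the barrier should lie a little above that of the ring without chlorine. The forecaster thought that giving up the ring's delocalisation would cost energy, and that the oxygen bridge and the chlorine-bearing bridgehead would temper the gain from the two new single bonds. The reaction was therefore expected to be only moderately downhill.

What has to be fixed before a number means anything? The convention: what follows is electronic energy at ωB97M-V/def2-TZVP on geometries from B3LYP-D3(BJ)/def2-SVP in the gas phase wherever nothing else is named, with each barrier counted from the separated molecules. For this saddle point the calculation finds a barrier in electronic energy above the separated molecules at ωB97M-V/def2-TZVP//B3LYP-D3(BJ)/def2-SVP in the gas phase that comes to 17.0 kcal/mol. The blind forecast of 20.0 kcal/mol for the barrier in electronic energy above the separated molecules at ωB97M-V/def2-TZVP//B3LYP-D3(BJ)/def2-SVP in the gas phase was 3.0 kcal/mol too high. Across the whole step the computed result is a -17.9 kcal/mol reaction energy in electronic energy between the separate, relaxed molecules of the two sides at ωB97M-V/def2-TZVP//B3LYP-D3(BJ)/def2-SVP in the gas phase. On that quantity, the blind forecast of -15.0 kcal/mol for the reaction energy in electronic energy between the separate, relaxed molecules of the two sides at ωB97M-V/def2-TZVP//B3LYP-D3(BJ)/def2-SVP in the gas phase was 2.9 kcal/mol too high.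

Does the same saddle point carry one number only? On fixed geometries, with the saddle point and the minima on both sides kept as optimised at B3LYP-D3(BJ)/def2-SVP, the barrier in electronic energy above the separated molecules in the gas phase comes to 13.2 kcal/mol at B3LYP-D3(BJ)/def2-SVP, 14.4 kcal/mol at M06-2X/6-311+G(d,p), 12.8 kcal/mol at PBE0-D3(BJ)/def2-TZVP and 17.0 kcal/mol at ωB97M-V/def2-TZVP. Against the geometry's own level, going from B3LYP-D3(BJ)/def2-SVP to M06-2X/6-311+G(d,p)//B3LYP-D3(BJ)/def2-SVP, in electronic energy in the gas phase, raises the barrier, counted from the separated molecules, by 1.2 kcal/mol. For the other functional, going from B3LYP-D3(BJ)/def2-SVP to PBE0-D3(BJ)/def2-TZVP//B3LYP-D3(BJ)/def2-SVP, in electronic energy in the gas phase, moves the barrier, counted from the separated molecules, by 0.4 kcal/mol, which counts as about the same.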